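`C1COC([c:8]2[n:2][n:1][cH:9][n:3][n:10]2)O1.C[C:6]#[CH:4]`

Which bonds have to be made and which broken between C9, C6, C8 and C4? Start from the step as drawn: `C1COC([c:8]2[n:2][n:1][cH:9][n:3][n:10]2)O1.C[C:6]#[CH:4]>>C[C:6]1=[CH:4][C@:8]2(C3OCCO3)[N:2]=[N:1][C@H:9]1[N:3]=[N:10]2`. The step drawn here, read from left to right, is a Diels-Alder reaction of an azine with an alkyne.

On the left you have two molecules. One is a tetrazine, a six-membered ring of C8, N2, N1, C9, N3 and N10, with four nitrogens and two carbons. The other is propyne, with C6 as its inner alkyne carbon and C4 as its terminal one. On the right you have one molecule, a bicycle: C8 and C9 are its bridgeheads, joined by three bridges of two atoms each, namely N2 and N1, N10 and N3, C4 and C6.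

What is new? C9-C6 forms, from the ring carbon that carries hydrogen to the alkyne carbon that carries the methyl group. C8-C4 forms, from the ring carbon that carries a dioxolane ring, attached through the carbon between its two oxygens, to the alkyne carbon that carries hydrogen.

And what is gone? The drawing has no bond that breaks; what you find instead are changes of bond order. C6-C4, a triple bond in propyne, is a double bond in the product. N1-N2 and N3-N10 each rise to a double bond, while C9-N1, C9-N3, C8-N2 and C8-N10 each drop to a single bond.

The geometries, the harmonic frequencies and the energies all come from one level, B3LYP-D3(BJ)/def2-SVP in the gas phase; in this class two molecules become one; both reaction energies are taken between the separate, relaxed molecules of the two sides, the reactant side's energy being taken off the product side's. This step has an electronic reaction energy of -41.2 kcal/mol; with zero-point energy it stands at -37.7 kcal/mol: a correction of +3.5 kcal/mol. Zero-point energy is what vibrations hold even at absolute zero, and the correction is its change from the reactant side to the product side; two molecules end as one, so free motion has turned into further vibrations, and the product side holds more zero-point energy. Class aside, over 30,156 computed steps in which two molecules become one, none larger than 28 non-hydrogen atoms, the corrections have +4.5 kcal/mol as their median, and four in five of them lie from +3.4 kcal/mol to +5.6 kcal/mol; for a similar step of a class not counted here the rule by the count of molecules says: add 4.5 kcal/mol to its electronic reaction energy; margin 1.1 kcal/mol. That margin comes from the classes counted, most of them cycloadditions, and holds less often outside them. For the 182 steps counted in this class alone the correction has a median of +3.5 kcal/mol and spans +3.0 kcal/mol to +3.9 kcal/mol in four cases of five; this step lies inside that range. For a further step of the class: add 3.5 kcal/mol to its electronic reaction energy to obtain the one with zero-point energy; margin 0.5 kcal/mol, and at least four in five of the counted corrections lie that near the median; the margins told here describe the correction's spread, not the reaction energy's accuracy. This step by the count of molecules: -36.7 kcal/mol, against -37.7 kcal/mol from the calculation, a gap of 1.0 kcal/mol, inside the count's margin of 1.1 kcal/mol. The class's rule on this step: -41.2 kcal/mol plus 3.5 kcal/mol gives -37.7 kcal/mol, which is the computed value to the tenth; here the class's rule comes nearer.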